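Study notes on this step, reading the groups straight off the drawing `CCO[C:8](/[CH:3]=[CH:11]\[CH:10]=[CH:1]/[C:5](C)=[CH2:4])=[CH2:2]>>CCO/[C:8]1=[CH:3]/[CH:11]=[CH:10]\[CH:1]=[C:5](\C)[CH2:4][CH2:2]1`. C8 carries an ethoxy group and C5 carries a methyl group. C2 and C4 are bare methylene ends of the chain, C2 bonded to C8 and C4 bonded to C5, so each substituent stands one atom in from a chain end. C3, C11, C10 and C1 each carry a single hydrogen.

As drawn, from left to right, this step is an 8 pi electrocyclic ring closure of an octatetraene. The overall barrier would be counted from the lowest conformer of the tetraene; the reactant end of the computed path is a coiled form of the chain that lies above that conformer, so the small height over that end is not the overall barrier of the reaction.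

Bookkeeping from the two drawings. C4-C2 is the new bond, and no bond is drawn as breaking. The product holds an eight-membered carbon ring. C8-C2 drops to a single bond, and so do C4-C5, C11-C3 and C1-C10. C3-C8 rises to a double bond, and so do C10-C11 and C5-C1.

Open questions for my later self. How far apart are the two ends at the saddle point, and how much of the new bond exists there? How far has the rest of the chain shifted? The neighbours of the two ends differ, ethoxy on one side and methyl on the other, so what charge does each end carry? How high is the climb, and where does the step end?

Distance comes straight from the optimised structure, which has a C4-C2 distance of 2.31 Å at the transition state; the closed ring has a C4-C2 distance of 1.53 Å at the product end of the path. By bond order is meant the Wiberg bond order in the IAO basis, by charge the IAO charge, at B3LYP-D3(BJ)/def2-SVP. For the new bond, the saddle point shows C4-C2 with a bond order of 0.31 at the transition state, and C4-C2 has made 28% of its change in bond order. The two bonds running out to the chain ends appear as C8-C2 with a bond order of 1.48 and C4-C5 with a bond order of 1.52. The bonds drawn single in the reactant appear as C3-C8 with a bond order of 1.25, C10-C11 with a bond order of 1.32 and C5-C1 with a bond order of 1.30. The transition state is early.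

Now the ends themselves. The calculation places -0.37 e on C2 at the reactant end of the path and -0.33 e on C2 at the transition state. At the other end of the chain it places -0.27 e on C4 at the reactant end of the path and -0.25 e on C4 at the transition state.

On to the energy. Energies are given in free energy (harmonic, 1 M) at ωB97M-V/def2-TZVP//B3LYP-D3(BJ)/def2-SVP in the gas phase and a barrier is counted from the minimum at the reactant end of the path, unless something else is named. In the calculation, level after level on the same structures (the saddle point and the minima on both sides, from B3LYP-D3(BJ)/def2-SVP), the barrier in free energy (harmonic, 1 M) above the minimum at the reactant end of the path in the gas phase reads 4.2 kcal/mol at B3LYP-D3(BJ)/def2-SVP, 4.9 kcal/mol at B3LYP/6-31G(d), 5.1 kcal/mol at B3LYP-D3(BJ)/def2-TZVP, 7.9 kcal/mol at M06-2X/def2-TZVP and 9.2 kcal/mol at ωB97M-V/def2-TZVP. And with a continuum medium around the molecule? Computed, the barrier, counted from the reactant at its lowest located minimum, moves by 0.0 kcal/mol on the way from the gas phase into the SMD (solvation model based on density) continuum model of acetonitrile, at B3LYP-D3(BJ)/def2-SVP, in electronic energy: the two values count as about the same. Where the ring ends up is the remaining question, and the calculation closes the step with a reaction energy of -18.7 kcal/mol in free energy (harmonic, 1 M) between the minima at the two ends of the path at ωB97M-V/def2-TZVP//B3LYP-D3(BJ)/def2-SVP in the gas phase.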